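`FC(F)(F)/[CH:5]=[CH:8]/[CH:3]=[CH2:2].O=C1C=C(F)C(=O)[CH:9]=[CH:4]1`

The question: what does changing the group on C5 of the diene from methyl to trifluoromethyl do to the barrier of its addition to the quinone `O=C1C=CC(=O)C(F)=C1`?

The trifluoromethyl member is drawn as `FC(F)(F)/[CH:5]=[CH:8]/[CH:3]=[CH2:2].O=C1C=C(F)C(=O)[CH:9]=[CH:4]1>>O=C1C=C(F)C(=O)[C@@H:9]2[C@H:5](C(F)(F)F)[CH:8]=[CH:3][CH2:2][C@H:4]12`; the methyl member has `[CH2:2]=[CH:3]/[CH:8]=[CH:5]/C` as its diene. In both members two bonds form, C2-C4 and C5-C9. The varied group sits directly on C5, an atom that gains a bond. C2 is the unsubstituted methylene end of the diene. C4 and C9 are the doubly bonded ring carbons of the quinone that carry only hydrogen, and each stands next to a carbonyl carbon. The fluorine stands on the other ring double bond.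

The forecaster reasoned that the quinone would be a strongly electron-poor partner and that the diene would donate electron density to it. A methyl group on C5 should raise the diene's filled frontier orbital and strengthen that pairing. A trifluoromethyl group should pull density out of the diene and leave a mismatched pair of two electron-poor partners. The forecaster expected this electronic contrast to outweigh the size of the group and the methyl member to have the lower barrier by a clear gap.

The setting, unless another is named: electronic energy, ωB97M-V/def2-TZVP//B3LYP-D3(BJ)/def2-SVP, the gas phase; a barrier is measured from the separated molecules. On the direction of the effect: the blind forecast that the methyl member would have the lower barrier holds: the barrier in electronic energy above the separated molecules at ωB97M-V/def2-TZVP//B3LYP-D3(BJ)/def2-SVP in the gas phase for the trifluoromethyl member, 15.9 kcal/mol, is higher than that for the methyl member, 10.8 kcal/mol. For the difference itself, the barrier in electronic energy above the separated molecules at ωB97M-V/def2-TZVP//B3LYP-D3(BJ)/def2-SVP in the gas phase of the trifluoromethyl member lies 5.1 kcal/mol above that of the methyl member. The blind forecast of 4.0 kcal/mol for the gap by which the methyl member would lie below the other, both barriers taken in electronic energy above the separated molecules at ωB97M-V/def2-TZVP//B3LYP-D3(BJ)/def2-SVP in the gas phase, came out 1.1 kcal/mol too small, which counts as a hit.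

Now the two transition states. Bond orders are Wiberg bond orders in the IAO basis and charges are IAO charges, at B3LYP-D3(BJ)/def2-SVP. The group stands on C5. The bond to ask about now is C5-C9. The share of its change in bond order that C5-C9 has made at the transition state of the trifluoromethyl member, 32%, is larger than that at the transition state of the methyl member, 23%. The partner bond is C2-C4, at the other end of the diene. The share of its change in bond order that C2-C4 has made at the transition state of the methyl member, 48%, is larger than that at the transition state of the trifluoromethyl member, 38%. Within the methyl member, C2-C4 is further along than C5-C9 at the transition state of the methyl member. The transition state is early in both members.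

Next come the charges. On the atom that carries the group, the charge on C5 at the transition state of the trifluoromethyl member, -0.16 e, is more negative than that at the transition state of the methyl member, -0.05 e. At C9, the calculation has a charge of -0.20 e on C9 at the transition state of the methyl member and a charge of -0.18 e on C9 at the transition state of the trifluoromethyl member. At the other pair of reacting atoms, the two members are about the same in the charge on C2 and the charge on C4, all at the transition state.

At the end of the step, the reaction energy in electronic energy between the separate, relaxed molecules of the two sides at ωB97M-V/def2-TZVP//B3LYP-D3(BJ)/def2-SVP in the gas phase for the methyl member, -42.3 kcal/mol, and that for the trifluoromethyl member, -42.3 kcal/mol, are about the same. For the level used for the geometries, the barrier in electronic energy above the separated molecules at B3LYP-D3(BJ)/def2-SVP in the gas phase for the methyl member, 3.2 kcal/mol, is lower than that for the trifluoromethyl member, 8.3 kcal/mol.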